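How high is the barrier of this step, and does its value depend on which energy I quote?

Start with the drawing, before any energy: `Br[C:9]([CH:8]=[CH2:5])=[CH2:3].Fc1ccc([CH:1]=[O:2])cc1>>Fc1ccc([C@H:1]2[CH2:5][CH:8]=[C:9](Br)[CH2:3][O:2]2)cc1`. The bromine stands on C9, an inner carbon of the diene, next to the methylene end C3. The other inner carbon, C8, bears only a hydrogen and is joined to the methylene end C5. On the other partner, the aldehyde carbon C1 carries an aryl ring with a fluorine and is double-bonded to O2.

Reading across the arrow, C5-C1 forms and C3-O2 forms. C1-O2, C5-C8 and C9-C3 each drop to a single bond, while C8-C9 rises to a double bond. The product has a six-membered ring containing one oxygen.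

The step drawn here, read from left to right, is a hetero-Diels-Alder reaction of a diene with a heterodienophile.

From the structures alone, one would expect the carbonyl group to be a reluctant partner with no acid or metal to polarize it. The forecaster judged the bromine mildly withdrawing. The fluorine should make the carbonyl carbon slightly more electrophilic. The forecaster concluded that the barrier would be that of an uncatalysed thermal step with a carbonyl partner. For the overall energy, the forecaster reasoned that two pi bonds would be traded for two sigma bonds. It argued that losing a strong carbon-oxygen pi bond would make the exchange less favorable than in an all-carbon case.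

Now we can turn to the calculation. Here the level is ωB97M-V/def2-TZVP//B3LYP-D3(BJ)/def2-SVP in the gas phase, energies are told in electronic energy and a barrier is measured from the separated molecules, save where something else is named. The transition state is endo, with the reacting atoms in a ring of six, and the calculation assigns it a 26.9 kcal/mol barrier in electronic energy above the separated molecules at ωB97M-V/def2-TZVP//B3LYP-D3(BJ)/def2-SVP in the gas phase. The blind forecast of 27.0 kcal/mol for the barrier in electronic energy above the separated molecules at ωB97M-V/def2-TZVP//B3LYP-D3(BJ)/def2-SVP in the gas phase lies 0.1 kcal/mol over the calculated value and counts as a hit.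

Your second question starts here, since the same saddle point carries other values. Zero-point energy gives a 28.6 kcal/mol barrier in electronic energy with zero-point energy above the separated molecules at ωB97M-V/def2-TZVP//B3LYP-D3(BJ)/def2-SVP in the gas phase. Enthalpy gives a 27.9 kcal/mol barrier in enthalpy above the separated molecules at ωB97M-V/def2-TZVP//B3LYP-D3(BJ)/def2-SVP in the gas phase. Free energy gives a 41.9 kcal/mol barrier in free energy (harmonic, 1 atm) above the separated molecules at ωB97M-V/def2-TZVP//B3LYP-D3(BJ)/def2-SVP in the gas phase. Treating the low modes separately yields a 43.0 kcal/mol barrier in free energy (low modes after Grimme, 1 atm) above the separated molecules at ωB97M-V/def2-TZVP//B3LYP-D3(BJ)/def2-SVP in the gas phase.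

A standard state is the reference concentration to which a free energy is tied, and for dissolved molecules that reference is a molar one. On that footing, the calculation has a 40.0 kcal/mol barrier in free energy (harmonic, 1 M) above the separated molecules at ωB97M-V/def2-TZVP//B3LYP-D3(BJ)/def2-SVP in the gas phase. Its counterpart with treated low modes is a 41.1 kcal/mol barrier in free energy (low modes after Grimme, 1 M) above the separated molecules at ωB97M-V/def2-TZVP//B3LYP-D3(BJ)/def2-SVP in the gas phase.

That leaves the end of the path. The step closes with a reaction energy that comes to -20.4 kcal/mol in electronic energy between the minima at the two ends of the path at ωB97M-V/def2-TZVP//B3LYP-D3(BJ)/def2-SVP in the gas phase. The geometry level gives a reaction energy that comes to -17.3 kcal/mol in electronic energy between the minima at the two ends of the path at B3LYP-D3(BJ)/def2-SVP in the gas phase. The separated species show a reaction energy that comes to -24.5 kcal/mol in electronic energy between the separate, relaxed molecules of the two sides at ωB97M-V/def2-TZVP//B3LYP-D3(BJ)/def2-SVP in the gas phase. The blind forecast of -18.0 kcal/mol for the reaction energy in electronic energy between the separate, relaxed molecules of the two sides at ωB97M-V/def2-TZVP//B3LYP-D3(BJ)/def2-SVP in the gas phase lies 6.5 kcal/mol over the calculated value.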